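The question: in the step `COC(=O)[CH:7]=[N+:3]=[N-:1].C[C:2](C)=[N:8]CC#N>>COC(=O)[C@H:7]1[N:3]=[N:1][N:8](CC#N)[C:2]1(C)C`, which bonds change between which atoms, and what is the height of its barrier?

The diazo compound carries a methyl ester group on C7, the carbon of the diazo group, and C7 also bears one hydrogen. Bonded to C7 stands N3, with a formal positive charge, and at the end of the chain stands N1, with a formal negative charge. The imine has its double bond between C2 and N8. C2 bears two methyl groups and no hydrogen. N8 bears a methylene group, and that methylene group carries the cyano group.

The step drawn here, read from left to right, is a 1,3-dipolar cycloaddition of a diazo compound to an imine.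

The atoms pair up as follows. C7 of the diazo compound meets C2 of the imine, and the C7-C2 bond forms: a new carbon-carbon bond between the carbon with the ester group and the carbon with the two methyl groups. The terminal nitrogen N1 meets the imine nitrogen N8, and the N1-N8 bond forms: a new nitrogen-nitrogen bond. C7-N3 drops to a single bond. C2-N8 drops to a single bond. N3-N1 is drawn as a double bond on both sides of the arrow. The formal charges on N3 and N1 are absent from the drawn product, a neutral molecule.

New in the product is a five-membered ring of C7, N3, N1, N8 and C2. In it, C7 bears the ester group and its hydrogen and is a stereocentre as drawn, C2 bears its two methyl groups and has no hydrogen, and N8 bears the methylene group with the cyano group.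

Both barriers count from the separated molecules, at B3LYP-D3(BJ)/def2-SVP in the gas phase, with geometries and harmonic frequencies of that level; in this class two molecules meet at the saddle point. The energy that vibrations keep at absolute zero, the zero-point energy, differs between starting point and saddle point: that difference is added. A correction of +1.7 kcal/mol leads from 17.8 kcal/mol in electronic energy to 19.5 kcal/mol with zero-point energy. Over 54 counted reactions of the class: a median of +1.7 kcal/mol, +1.2 kcal/mol to +2.1 kcal/mol for four in five. Among these reactions a correction of +1.7 kcal/mol brought the electronic barrier to the one with zero-point energy, within a margin of 0.5 kcal/mol, in at least four cases in five. Here: 17.8 kcal/mol plus 1.7 kcal/mol makes 19.5 kcal/mol, against 19.5 kcal/mol computed: 0.0 kcal/mol apart, inside the margin.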